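How does the ring nitrogen here pick up the butyl chain, and how high is the climb on the way?

Let us begin with what the drawing gives you. Here is the reaction: `COc1cc[n:1]cc1.CCC[CH2:7][Cl:2]>>CCC[CH2:7][n+:1]1ccc(OC)cc1.[Cl-:2]`. The first molecule has a six-membered ring that holds one nitrogen and five carbons. That nitrogen is N1, and both of its ring neighbours are carbons bearing hydrogen. The methoxy group sits on the ring carbon opposite N1. In the second molecule, C7 is the methylene end of a butyl chain, and it carries Cl2. On the right of the arrow, N1 bears a formal positive charge and Cl2 stands alone as chloride. So two bonds are involved: N1-C7 forms and C7-Cl2 breaks. As drawn, from left to right, this step is a Menshutkin-type alkylation of an azine at nitrogen by an alkyl halide.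

What would one expect from these structures alone? The forecaster reasoned that the methoxy group would raise the nucleophilicity of N1. That should lower the barrier. The forecaster judged chloride a moderate leaving group and C7 a primary carbon. The step should then be clean but not fast. The forecaster reasoned that chloride would depart only as N1 came in, so the two bonds should change together. The forecaster pictured the transition state near the middle of the path. The forecaster expected a single stage through one transition state, with no hidden intermediate.

Now to the calculation. What follows is electronic energy at B3LYP-D3(BJ)/ma-def2-SVP (with p functions on hydrogen) in a conductor-like polarizable continuum model of acetonitrile wherever nothing else is named, with each barrier counted from the complex of the two partners; the geometries were optimised in that medium too. The charges are IAO charges and the bond orders are of Wiberg's kind, in the IAO basis.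

Start with N1, C7 and Cl2. At 1% of the stretch of the path in which the bonds change the electronic energy at B3LYP-D3(BJ)/ma-def2-SVP (with p functions on hydrogen) in a conductor-like polarizable continuum model of acetonitrile is 9.5 kcal/mol above the complex of the two partners, with N1-C7 at 2.63 Å (bond order 0.04), C7-Cl2 at 1.91 Å (0.87).

Where does the transition state lie? The transition state comes at 39% of the stretch of the path in which the bonds change. The blind forecast that the transition state would be central does not hold: the two forming and breaking bonds have made 38% of their change in bond order at the transition state, on average: by that measure (under 40% early, over 60% late) it is early; where it lies on the way, in per cent of the stretch, is another measure.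

How high is that saddle point? The calculation gives a barrier of 23.1 kcal/mol in electronic energy above the complex of the two partners at ωB97M-V/def2-TZVP//B3LYP-D3(BJ)/ma-def2-SVP (with p functions on hydrogen) in a conductor-like polarizable continuum model of acetonitrile. Beside it stands a barrier of 17.1 kcal/mol in electronic energy above the complex of the two partners at B3LYP-D3(BJ)/ma-def2-SVP (with p functions on hydrogen) in a conductor-like polarizable continuum model of acetonitrile. The blind forecast of 25.0 kcal/mol for the barrier in electronic energy above the complex of the two partners at B3LYP-D3(BJ)/ma-def2-SVP (with p functions on hydrogen) in a conductor-like polarizable continuum model of acetonitrile was 7.9 kcal/mol too high.

Do N1-C7 and C7-Cl2 change together, or one after the other? The blind forecast that the two bonds would change together along the path has the numbers leaning against it: the changes in bond order put the breaking of C7-Cl2 ahead of the forming of N1-C7, though not by enough on every measure for a firm call.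

And the shape of the path? The forecast that the path would run in one stage holds: the path has a single stage.

Look at N1-C7 and C7-Cl2 once more. At 50% of the stretch of the path in which the bonds change the electronic energy at B3LYP-D3(BJ)/ma-def2-SVP (with p functions on hydrogen) in a conductor-like polarizable continuum model of acetonitrile is 16.1 kcal/mol above the complex of the two partners, with N1-C7 at 2.16 Å (bond order 0.38), C7-Cl2 at 2.43 Å (0.35). At 50% of that stretch the path is not yet at its end: the energy there lies 40.6 kcal/mol above the minimum at the product end of the path. The step has a reaction energy of -24.5 kcal/mol in electronic energy between the minima at the two ends of the path at B3LYP-D3(BJ)/ma-def2-SVP (with p functions on hydrogen) in a conductor-like polarizable continuum model of acetonitrile. This step's reaction energy is better taken from ωB97M-V/def2-TZVP, which on the same geometries gives -17.2 kcal/mol.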